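Groups on the reacting atoms, read off `CC1(O)C[CH:5](N)[CH:8]1[OH:9]>>CC(O)(C[CH2:5]N)[CH:8]=[O:9]`: O9 sits on C8 as a hydroxyl group with H9 on it, an amino group sits on C5, and C5 and C8 are neighbours in the ring.

In this step a carbon-hydrogen bond forms, a carbon-carbon bond breaks, a hydrogen-oxygen bond breaks and a carbon-oxygen single bond becomes a double bond; the steps of its class, steps that start from one molecule, taken from two public data sets and computed anew, all share this pattern of bonds between the same elements. The class takes in which changing bonds share an atom and leaves out all else in a structure; in size the members go up to 10 non-hydrogen atoms.

The reactant is a cyclobutane with three substituted ring carbons. C8 bears O9 and one hydrogen. C5 bears the amino nitrogen and one hydrogen. The ring carbon on the other side of C8 carries a methyl group and a second hydroxyl group, and a methylene carbon joins that carbon to C5. The molecule is neutral, with no double bond anywhere in it.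

In the step C5-C8 breaks, which opens the ring. O9-H9 breaks and C5-H9 forms: H9 passes from the oxygen to C5, the other end of the ring bond that breaks. C8-O9 rises to a double bond. At the saddle point C5, C8, O9 and H9 make up a ring of four atoms.

The step is an isomerisation, one molecule in and one molecule out. The product is an open chain with an aldehyde group at one end and a primary amino group at the other: C8 is the aldehyde carbon, double-bonded to O9, and C5 is now a methylene carbon bearing the amino nitrogen and the former H9.

The two barriers told here count from the minimum at the reactant end of the path; in this class one molecule passes through the saddle point; all at B3LYP-D3(BJ)/def2-SVP, geometries and harmonic frequencies too, as an ideal gas at 298.15 K and 1 atm. Three terms lead from the electronic barrier to the free energy of activation: zero-point energy, thermal enthalpy, and minus the temperature times the entropy, each as a change. A correction of -3.9 kcal/mol leads from this step's barrier of 72.5 kcal/mol in electronic energy to 68.6 kcal/mol in free energy. 191 of this class's steps give a median correction of -5.2 kcal/mol; their middle four fifths span -6.4 kcal/mol to -3.9 kcal/mol; the step told here lies at the upper end of that range. Taking 5.2 kcal/mol off the electronic barrier of each of these steps gave the one in free energy to within 1.3 kcal/mol in at least four cases in five: the margin to keep. Checked on this step itself: 67.3 kcal/mol from the rule, 68.6 kcal/mol from the calculation, a distance of 1.3 kcal/mol, inside the margin.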